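`C=[N+:9](/C(O)=[C-:1]/C)[CH3:2]`

The bonds to settle in this step are C2-C1 and C2-N9, one to make and one to break: `C=[N+:9](/C(O)=[C-:1]/C)[CH3:2]>>C=[N:9]C(O)=[C:1](C)[CH3:2]`. This step is classed by the bonds that change in it: a carbon-carbon bond forms and a carbon-nitrogen bond breaks; the other members are steps that start from one molecule, taken from a public data set and computed anew, that share this pattern. For the class it counts which bonds change and which of them share an atom, nothing else in the molecule; no member has more than 10 non-hydrogen atoms.

Start with the reactant, a single neutral molecule that holds two formal charges. N9 carries the plus charge and has three carbon neighbours: the methyl carbon C2, a methylene carbon joined to it by a double bond, and a carbon bearing a hydroxyl group. That hydroxyl-bearing carbon is double-bonded to C1, the atom with the minus charge. Besides that double bond, C1 has one substituent, a methyl group, and no hydrogen as drawn. C2 has three hydrogens, and N9 is its one heavy neighbour. The reacting atoms N9 and C1 are both attached to the hydroxyl-bearing carbon, which puts them at the two ends of a three-atom chain. In the same step, C2-N9 breaks and C2-C1 forms. The product has C2-C1 as its new bond: C1 now bears two methyl groups and no charge, while N9, also uncharged, has two neighbours, the methylene carbon and the hydroxyl-bearing carbon.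

On geometries from B3LYP-D3(BJ)/def2-SVP throughout: electronic energies in the gas phase, with barriers from the minimum at the reactant end of the path. The barrier of this step: 48.0 kcal/mol at M06-2X/def2-TZVP; 46.5 kcal/mol at ωB97M-V/def2-TZVP; the move, -1.5 kcal/mol. Among the 155 steps of its class computed alike the median move is -0.4 kcal/mol; between -1.3 kcal/mol and +1.2 kcal/mol lie eight of ten: this step lies under the lower end of that span. In the median the class hardly moves, by -0.4 kcal/mol: what matters is the allowance; for a next step computed alike expect the barrier at ωB97M-V/def2-TZVP within 1.6 kcal/mol of its barrier at M06-2X/def2-TZVP plus the class's median: it held in eight of ten or more of these steps. Taken as it is, this step's barrier at M06-2X/def2-TZVP misses the one at ωB97M-V/def2-TZVP by 1.5 kcal/mol; with the median added the sum reads 47.6 kcal/mol and misses by 1.1 kcal/mol: within the allowance; the allowance is the greater distance from the median to an end of the span, so a step past the end nearer the median may still lie within it. This step is itself among the 155 steps counted.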